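The forecaster saw the two structures, the bonds that change, and what was asked. It saw no number of the calculation. I begin from the same place, with the reaction as drawn: `C[CH:1]([C:8](N)=[O:6])[C:7](N)=O>>C/[CH:1]=[C:8](\N)[O:6][C:7](N)=O`.

I read the left side. C1 carries a methyl group and two amide carbons, C7 and C8. Each of those carbons has a nitrogen and a carbonyl oxygen. O6 is the carbonyl oxygen on C8. Now the right side. C7 is bonded to O6, and C1 is doubly bonded to C8. The list of changes is short. C7-O6 forms. C1-C7 breaks. C1-C8 rises to a double bond. C8-O6 drops to a single bond. The carbamoyl group has moved from carbon to oxygen. At the transition state the reacting atoms C1, C8, O6 and C7 form a ring of four atoms.

What can a mind with only these drawings say? The forecaster reasoned that a shift across four centers would have no good orbital pathway. It expected a transition state with a lot of charge separation. The forecaster pictured the migrating carbon as bonded in part to C1 and in part to O6. It judged that the nitrogen on C7 should help somewhat. It judged that the methyl group on C1 should give a little help too. The forecaster concluded that neither would remove the cost of a four-membered ring with partial bonds. It guessed a barrier from that cost. It expected a central transition state. It guessed one length for the breaking C1-C7 and one for the forming C7-O6.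

I take the energy now. The convention comes with it: the level is B3LYP-D3(BJ)/def2-SVP in the gas phase and the energies are given in electronic energy, unless something else is named; a barrier is counted from the minimum at the reactant end of the path. The path runs in one stage. The climb comes out as a barrier of 67.6 kcal/mol in electronic energy above the minimum at the reactant end of the path at B3LYP-D3(BJ)/def2-SVP in the gas phase. The blind forecast of 50.0 kcal/mol for the barrier in electronic energy above the minimum at the reactant end of the path at B3LYP-D3(BJ)/def2-SVP in the gas phase was 17.6 kcal/mol too low. For the whole step the calculation gives a 23.9 kcal/mol reaction energy in electronic energy between the minima at the two ends of the path at B3LYP-D3(BJ)/def2-SVP in the gas phase.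

Geometry next. I commit to the breaking bond. The path starts with a C1-C7 distance of 1.55 Å at the reactant end of the path and reaches a C1-C7 distance of 2.13 Å at the transition state. The forecast of 2.15 Å for C1-C7 was 0.02 Å too long, which counts as a hit.

Now the forming bond. The optimised saddle structure has a C7-O6 distance of 1.72 Å. The forecast of 1.90 Å for C7-O6 was 0.18 Å too long. The path closes with a C7-O6 distance of 1.36 Å at the product end of the path.

How far has the step got at the saddle point? I need bond orders for that. Here, by bond order is meant the Wiberg bond order in the IAO basis, by charge the IAO charge. The two bonds under exchange show a bond order of 0.50 for C7-O6 at the transition state and a bond order of 0.36 for C1-C7. The other two bonds of the ring show a bond order of 1.25 for C1-C8 and a bond order of 1.24 for C8-O6. I put these on a scale. C7-O6 has covered 49% of the way to its product bond order, and C1-C7 has covered 62% of the way to its product bond order. The two forming and breaking bonds have made 55% of their change in bond order on average. The blind forecast that the transition state would be central holds: this is a central transition state.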